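Starting from `O=[N+]([O-])c1cccc([CH2:1][C:5][Cl:4])c1`, which alkene does the hydrogen shift reach over the smaller barrier, the Z-alkene or the E-alkene?

Let us read the structure on the board before we touch any energy. We have a benzene ring with a nitro group on it, and at the meta position a side chain of two carbons. C1 is the carbon of that chain bound to the ring, and it carries two hydrogens. C5 is the carbon at the tip of the chain, and besides its bond to C1 it carries only the chlorine. One of the hydrogens on C1, the one we call H1, can move across to C5.

We write the Z-alkene path as `O=[N+]([O-])c1cccc([CH2:1][C:5][Cl:4])c1>>O=[N+]([O-])c1cccc(/[CH:1]=[CH:5]\[Cl:4])c1`, and the E-alkene path as `O=[N+]([O-])c1cccc([CH2:1][C:5]Cl)c1>>O=[N+]([O-])c1cccc(/[CH:1]=[CH:5]/Cl)c1`. On both lines of the board the drawn changes read alike: H1-C5 forms, H1-C1 breaks, and C1-C5 rises to a double bond. The fork lies in the product. In `O=[N+]([O-])c1cccc(/C=C\Cl)c1` the ring and the chlorine stand on the same side of the new double bond, and in `O=[N+]([O-])c1cccc(/C=C/Cl)c1` they stand on opposite sides.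

That leaves us three questions. Where does each path stand at its transition state? How high is each barrier, counted from the one reactant that the two paths share? And once we have those heights, what differs between the two transition states?

We need one word on terms before we look at the saddle points: by bond order is meant the Wiberg bond order in the IAO basis, by charge the IAO charge, at B3LYP-D3(BJ)/def2-SVP. Now, where on the way from reactant to product do we find the saddle points? The transition state is central in both paths. And how do the two paths compare in the motion of H1? The two paths are about the same in the mean share of their change in bond order that the two forming and breaking bonds have made, the charge on H1 and the synchronicity, all at the transition state.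

Now we come to the heights. For all of them, energies are given in electronic energy at ωB97M-V/def2-TZVP//B3LYP-D3(BJ)/def2-SVP in the gas phase, unless something else is named, and a barrier is counted from the reactant at its lowest located minimum. Setting the two paths side by side, going from the Z-alkene path to the E-alkene path lowers the barrier in electronic energy above the reactant at its lowest located minimum at ωB97M-V/def2-TZVP//B3LYP-D3(BJ)/def2-SVP in the gas phase by 2.6 kcal/mol, from 11.4 kcal/mol to 8.8 kcal/mol. On our opening question, the E-alkene path is favoured over the Z-alkene path, of the paths computed.

Where do the two paths differ? We begin with the two products, the alkenes we told apart by the places of the ring and the chlorine. The reaction energy in electronic energy between the separate, relaxed molecules of the two sides at ωB97M-V/def2-TZVP//B3LYP-D3(BJ)/def2-SVP in the gas phase on the Z-alkene path, -59.2 kcal/mol, and that on the E-alkene path, -60.0 kcal/mol, are about the same.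

Then we go back to the transition states, and to the two carbons between which H1 moves. What do the charges on these two atoms look like on each path? Take C1, the carbon that H1 is leaving: the charge on C1 at the E-alkene transition state, -0.12 e, is more positive than that at the Z-alkene transition state, -0.15 e. Now take C5, the carbon that receives H1: the charge on C5 at the E-alkene transition state, -0.29 e, is more negative than that at the Z-alkene transition state, -0.26 e.

One comparison remains for the board, at the level that supplied the geometries, where the barrier in electronic energy above the reactant at its lowest located minimum at B3LYP-D3(BJ)/def2-SVP in the gas phase on the E-alkene path, 9.2 kcal/mol, is lower than that on the Z-alkene path, 10.7 kcal/mol.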